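In `O=[N+]([O-])c1ccc([C:1]#[CH:9])cc1.C1CO[BH:5]O1>>O=[N+]([O-])c1ccc(/[CH:1]=[CH:9]/[B:5]2OCCO2)cc1` the bonds to make are C9-B5 and C1-H5, and the bond to break is B5-H5. Reading the product side as any bench chemist reads a drawing, boron ends up on C9, the terminal carbon of the triple bond, and H5 ends up on C1, the carbon attached to the ring that carries the nitro group. C9-C1 is drawn triple on the left and double on the right. The five-membered ring around boron, with its two oxygens and two carbons, appears on both sides, and so does the nitro group.

The step drawn here, read from left to right, is a hydroboration of an alkyne by a free monomeric borane, boron and hydrogen adding to one side over four centres.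

A synthetic chemist wants a number for the climb, but a barrier belongs to the level it came from, as a yield belongs to its conditions. How high is the climb to the saddle point? What energy does the whole step carry? And how far do those numbers differ when the same structures are treated at another level?

The saddle point and the minima on both sides were optimised at B3LYP-D3(BJ)/def2-SVP, and every other level here is a single point on those structures. Here the level is B3LYP-D3(BJ)/def2-SVP in the gas phase, energies are told in electronic energy and a barrier is measured from the separated molecules, save where something else is named. For the step as drawn, the calculation gives a 33.7 kcal/mol barrier at B3LYP-D3(BJ)/def2-SVP in the gas phase, in electronic energy, above the separated molecules. The whole conversion comes with a reaction energy of -54.7 kcal/mol at B3LYP-D3(BJ)/def2-SVP in the gas phase, in electronic energy, between the separate, relaxed molecules of the two sides.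

Two other functionals come next, with the basis set unchanged, and after them a change of basis set. The first of them gives a 27.2 kcal/mol barrier at PBE0-D3(BJ)/def2-SVP//B3LYP-D3(BJ)/def2-SVP in the gas phase, in electronic energy, above the separated molecules. For the whole conversion it gives a reaction energy of -59.3 kcal/mol at PBE0-D3(BJ)/def2-SVP//B3LYP-D3(BJ)/def2-SVP in the gas phase, in electronic energy, between the separate, relaxed molecules of the two sides. With B3LYP-D3(BJ)/def2-SVP as the reference, PBE0-D3(BJ)/def2-SVP//B3LYP-D3(BJ)/def2-SVP gives a barrier, counted from the separated molecules, that is 6.5 kcal/mol lower, in electronic energy in the gas phase.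

The second functional puts the saddle point at a 32.4 kcal/mol barrier at ωB97X-D/def2-SVP//B3LYP-D3(BJ)/def2-SVP in the gas phase, in electronic energy, above the separated molecules. The step then carries a reaction energy of -56.2 kcal/mol at ωB97X-D/def2-SVP//B3LYP-D3(BJ)/def2-SVP in the gas phase, in electronic energy, between the separate, relaxed molecules of the two sides. With B3LYP-D3(BJ)/def2-SVP as the reference, ωB97X-D/def2-SVP//B3LYP-D3(BJ)/def2-SVP gives a barrier, counted from the separated molecules, that is 1.3 kcal/mol lower, in electronic energy in the gas phase.

The last level changes the basis set and gives a 36.6 kcal/mol barrier at ωB97X-D/def2-TZVP//B3LYP-D3(BJ)/def2-SVP in the gas phase, in electronic energy, above the separated molecules. With it comes a reaction energy of -51.8 kcal/mol at ωB97X-D/def2-TZVP//B3LYP-D3(BJ)/def2-SVP in the gas phase, in electronic energy, between the separate, relaxed molecules of the two sides. With B3LYP-D3(BJ)/def2-SVP as the reference, ωB97X-D/def2-TZVP//B3LYP-D3(BJ)/def2-SVP gives a barrier, counted from the separated molecules, that is 2.9 kcal/mol higher, in electronic energy in the gas phase.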